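The bonds to make and break are named here by the atom labels of the drawing: `C[c:4]1o[c:9](C)[cH:3][cH:7]1.C1CC1[CH:2]=[S:5]>>C[C@@:4]12O[C@@:9](C)([CH:3]=[CH:7]1)[S:5][C@H:2]2C1CC1`. As drawn, from left to right, this step is a hetero-Diels-Alder reaction of a diene with a thiocarbonyl compound. The diene is `C[c:4]1[cH:7][cH:3][c:9](C)o1`, a furan with a methyl group on each of the two ring carbons bonded to oxygen, C4 and C9; C7 and C3 lie between these two carbons and each carry one hydrogen. The partner is `[S:5]=[CH:2]C1CC1`, a thioaldehyde: C2 is double-bonded to S5 and bears one hydrogen and a cyclopropyl group. Two bonds form, C4-C2 and C9-S5. No bond is drawn as broken. C2-S5 drops to a single bond, C4-C7 and C3-C9 each drop to a single bond, and C7-C3 rises to a double bond. At the saddle point the reacting atoms form a ring of six atoms, and the shape is endo, with cyclopropyl as the reference group. The product `C[C@:4]12[CH:7]=[CH:3][C@:9](C)(O1)[S:5][C@H:2]2C1CC1` has a new six-membered ring of C4, C7, C3, C9, S5 and C2, bridged by the oxygen; C4 now bears C2 and C9 now bears S5. The two barriers told here count from the separated molecules; in this class two molecules meet at the saddle point; all at B3LYP-D3(BJ)/def2-SVP in the gas phase, the geometries and harmonic frequencies too. At absolute zero the vibrations still hold energy, the zero-point energy; its change up to the saddle point corrects the electronic barrier. The electronic barrier of this step, 6.2 kcal/mol, becomes 7.5 kcal/mol with zero-point energy: the correction amounts to +1.3 kcal/mol. Over 148 counted steps of the class: a median correction of +1.4 kcal/mol, +0.9 kcal/mol to +1.8 kcal/mol for four in five; this step's correction lies inside that range. To estimate a further step of this class, add 1.4 kcal/mol to its electronic barrier and expect to be within 0.5 kcal/mol, as for at least four in five counted steps. Applied here the rule yields 7.6 kcal/mol, the calculation 7.5 kcal/mol; that leaves 0.1 kcal/mol, which is inside the margin.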